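Which bonds change when this ring gives up carbon dioxide, and how high is the barrier?

Read the groups off the drawing, `C[c:1]1[n:5][n:4](C#N)[c:7](=O)[o:8]1>>C[C:1]#[N+:5][N-:4]C#N.O=[C:7]=[O:8]`: a methyl group sits on C1, a cyano group on N4, and a carbonyl oxygen on C7. As drawn, from left to right, this step is a loss of carbon dioxide from a 1,3,4-oxadiazol-2(3H)-one to a nitrile imine. The reactant is a five-membered ring of C1, N5, N4, C7 and O8, with N4 bonded to N5. Two bonds break: C1-O8 and N4-C7. C7 and O8 leave with the carbonyl oxygen as carbon dioxide, in which C7-O8 rises to a double bond. The open chain left behind carries a triple bond between C1 and N5, a positive charge on N5 and a negative charge on N4.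

Counted from the reactant at its lowest located minimum: electronic energies, gas phase, geometries from B3LYP-D3(BJ)/def2-SVP throughout. This step's barrier reads 47.0 kcal/mol at B3LYP/def2-SVP and 47.1 kcal/mol at B3LYP-D3(BJ)/def2-SVP, a move by +0.1 kcal/mol. In its class the 111 steps computed alike have a median move of +0.1 kcal/mol; the middle eight tenths reach from -0.3 kcal/mol to +0.2 kcal/mol: this step lies inside that span. At +0.1 kcal/mol the class's median move adds little, so the allowance matters most; the B3LYP-D3(BJ)/def2-SVP barrier of a next step computed alike is estimated from its B3LYP/def2-SVP barrier by adding the class's median, and 0.4 kcal/mol is the allowance: of the steps counted, eight of ten or more bear that out. Two distances for this step: 0.1 kcal/mol between its barriers at B3LYP/def2-SVP and at B3LYP-D3(BJ)/def2-SVP as they stand, 0.0 kcal/mol once the median is added (47.1 kcal/mol): the latter is within the allowance. The 111 steps counted include this step.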